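`Clc1ccccc1-[c:5]1[n:1][n:3][cH:7][n:11][n:6]1.CO[C:9]#[CH:10]`

Study notes, for later me: what "the barrier" means for one saddle point.

Start with the structures. The azine is a six-membered ring of four nitrogens and two carbons. C5 carries the ortho-chlorophenyl group, and C7, opposite it in the ring, carries a hydrogen. On the alkyne, C9 carries the methoxy group and C10 carries a hydrogen. As drawn, the step is `Clc1ccccc1-[c:5]1[n:1][n:3][cH:7][n:11][n:6]1.CO[C:9]#[CH:10]>>CO[C:9]1=[CH:10][C@H:7]2[N:3]=[N:1][C@:5]1(c1ccccc1Cl)[N:6]=[N:11]2`

As drawn, from left to right, this step is a Diels-Alder reaction of an azine with an alkyne.

C5-C9 forms and C7-C10 forms, so the carbon with the methoxy group ends up bonded to the carbon with the aryl group. In the product, N1-N3 and N6-N11 are drawn as double bonds, and C9-C10 is drawn as a double bond as well.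

So how high is the climb to this saddle point? Which kind of energy is being quoted, and where does the count start? Those are the questions to keep apart, so I fix one convention and move away from it one change at a time.

Here the level is ωB97M-V/def2-TZVP//B3LYP-D3(BJ)/def2-SVP in the gas phase, energies are told in electronic energy and a barrier is measured from the separated molecules, save where something else is named.

The reference value is a barrier that comes to 14.1 kcal/mol above the separated molecules, in electronic energy at ωB97M-V/def2-TZVP//B3LYP-D3(BJ)/def2-SVP in the gas phase.

Next on the ladder is zero-point energy, and here the step has a barrier that comes to 15.2 kcal/mol above the separated molecules, in electronic energy with zero-point energy at ωB97M-V/def2-TZVP//B3LYP-D3(BJ)/def2-SVP in the gas phase.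

Enthalpy comes after that, with a barrier that comes to 14.5 kcal/mol above the separated molecules, in enthalpy at ωB97M-V/def2-TZVP//B3LYP-D3(BJ)/def2-SVP in the gas phase.

Then free energy, where the calculation has a barrier that comes to 28.8 kcal/mol above the separated molecules, in free energy (harmonic, 1 atm) at ωB97M-V/def2-TZVP//B3LYP-D3(BJ)/def2-SVP in the gas phase.

The same move can be read as a shift: going from electronic energy to free energy (harmonic, 1 atm) at B3LYP-D3(BJ)/def2-SVP in the gas phase raises the barrier, counted from the separated molecules, by 14.7 kcal/mol.

Low modes are the next thing to settle. The treatment after Grimme places each vibration's entropy between that of a harmonic oscillator and that of a free rotor, nearer the rotor the softer the vibration, while zero-point energy and enthalpy stay harmonic. With that treatment the step has a barrier that comes to 29.1 kcal/mol above the separated molecules, in free energy (low modes after Grimme, 1 atm) at ωB97M-V/def2-TZVP//B3LYP-D3(BJ)/def2-SVP in the gas phase.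

What about the standard state? Switching it, the harmonic treatment gives a barrier that comes to 26.9 kcal/mol above the separated molecules, in free energy (harmonic, 1 M) at ωB97M-V/def2-TZVP//B3LYP-D3(BJ)/def2-SVP in the gas phase.

The Grimme treatment at that standard state gives a barrier that comes to 27.2 kcal/mol above the separated molecules, in free energy (low modes after Grimme, 1 M) at ωB97M-V/def2-TZVP//B3LYP-D3(BJ)/def2-SVP in the gas phase.

Now the starting point of the count. Two partners offer two zeros: the molecules apart, or the complex they form at the reactant end of the path. Counting from that complex, the calculation finds a barrier that comes to 20.8 kcal/mol above the complex of the two partners, in electronic energy at ωB97M-V/def2-TZVP//B3LYP-D3(BJ)/def2-SVP in the gas phase.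

Counted from the complex of the two partners the barrier in electronic energy at B3LYP-D3(BJ)/def2-SVP in the gas phase is 9.4 kcal/mol higher than counted from the separated molecules.

Keep basis-set superposition in mind: with a double-zeta basis, partners that sit close use each other's basis functions, so the complex and the saddle point both come out a few kcal/mol too low relative to the separated molecules.

With the low modes after Grimme, the same zero carries a barrier that comes to 22.7 kcal/mol above the complex of the two partners, in free energy (low modes after Grimme, 1 atm) at ωB97M-V/def2-TZVP//B3LYP-D3(BJ)/def2-SVP in the gas phase.

And where does the step lead?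

The step has a -38.7 kcal/mol reaction energy between the minima at the two ends of the path, in electronic energy at ωB97M-V/def2-TZVP//B3LYP-D3(BJ)/def2-SVP in the gas phase.

The step also has a -35.3 kcal/mol reaction energy between the minima at the two ends of the path, in electronic energy at B3LYP-D3(BJ)/def2-SVP in the gas phase.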